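`C=[C:1]=[C:4](ON)[OH:5].O=[C:2]=[O:7]`

Two bonds have to be made and one broken. C2-C1 is the new carbon-carbon bond, O7-H5 is the new bond to hydrogen, and O5-H5 is lost. Look at the drawn molecules. `C=[C:1]=[C:4]([OH:5])ON` carries a hydroxy group on C4, and C4 is double-bonded to C1, the middle carbon of the chain. The partner, `O=[C:2]=[O:7]`, is plain carbon dioxide. In the product, `C=[C:1]([C:2](=O)[OH:7])[C:4](=[O:5])ON`, C1 holds the methylene end, the new acid group and C4, which now carries O5 as its carbonyl oxygen. In the same step C4-C1 drops to a single bond, C4-O5 rises to a double bond and C2-O7 drops to a single bond. The oxygen-linked amino group on C4 is carried through unchanged.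

The calculation locates the saddle point, where the reacting atoms form a ring of six atoms, and the minima on both sides at B3LYP-D3(BJ)/def2-SVP in gas phase. Every other level here is a single point on those geometries. Two things are open for anyone planning this reaction. What does each other level do to the barrier? And how high is the barrier at each level?

Barriers are counted from the separated molecules; unless something else is named they are given in electronic energy, in the gas phase, at B3LYP-D3(BJ)/def2-SVP. Start with the dispersion term: at B3LYP-D3(BJ)/def2-SVP, in electronic energy, the D3(BJ) dispersion term lowers the barrier, counted from the separated molecules, by 4.6 kcal/mol. Next, M06-2X/def2-TZVP brings a different functional and a different basis set. Set against B3LYP-D3(BJ)/def2-SVP, M06-2X/def2-TZVP//B3LYP-D3(BJ)/def2-SVP raises the barrier, counted from the separated molecules, by 6.3 kcal/mol, both in electronic energy in the gas phase.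

Now the barriers themselves. On the geometries optimised at B3LYP-D3(BJ)/def2-SVP, the saddle point's and those of the minima on both sides, the barrier in electronic energy above the separated molecules in the gas phase comes to 2.1 kcal/mol at B3LYP-D3(BJ)/def2-SVP, 6.7 kcal/mol at B3LYP/def2-SVP and 8.3 kcal/mol at M06-2X/def2-TZVP.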